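Notes to self on the ring opening `n1[cH:6][o:3][nH:2]1>>[N+](#[CH:6])[NH:2][O-:3]`. Start with what the drawing shows. The reactant `[cH:6]1n[nH:2][o:3]1` is a four-membered ring made of one carbon, two nitrogens and one oxygen. C6 carries a hydrogen and is joined to O3 on one side and to the unlabelled ring nitrogen on the other. N2 carries a hydrogen too, and it is joined to O3 and to that same unlabelled nitrogen. In the product `[CH:6]#[N+][NH:2][O-:3]` the atoms form an open chain. C6 is drawn with a triple bond to a positively charged nitrogen, N2 keeps its hydrogen, and O3 is the chain end with a negative formal charge. One bond breaks: C6-O3 is lost. Both hydrogens stay where they are drawn.

What would one say from the structures alone? The forecaster reasoned that the small ring is an uncomfortable place for these atoms and that the open chain with its new triple bond should lie well below it in energy. It reasoned that the electrons of the breaking bond would stay on oxygen while the ring's carbon-nitrogen bond tightened in the same motion. The forecaster concluded that the barrier should be low. It expected an early transition state, with the carbon-oxygen distance only slightly stretched at the top. The path was expected to run in one stage, a smooth descent with no plateau and no hidden second event.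

Now the calculation. Conventions to remember: energies are given in electronic energy at B3LYP-D3(BJ)/def2-SVP in the gas phase, unless something else is named, and a barrier is counted from the minimum at the reactant end of the path. Also, bond orders are Wiberg bond orders in the IAO basis.

The thing to watch along the path is the distance between C6 and O3 and what the energy does with it. Near the reactant end, 3% into the stretch of the path in which the bonds change, the electronic energy at B3LYP-D3(BJ)/def2-SVP in the gas phase stands at 5.8 kcal/mol above the minimum at the reactant end of the path; C6-O3 is 1.43 Å long (bond order 1.03).

Where is the top? On the path, the transition state comes at 77% of the stretch of the path in which the bonds change. The climb to it comes out as a barrier of 51.2 kcal/mol in electronic energy above the minimum at the reactant end of the path at B3LYP-D3(BJ)/def2-SVP in the gas phase. A single-point check on the same geometries yields a barrier of 58.3 kcal/mol in electronic energy above the minimum at the reactant end of the path at ωB97M-V/def2-TZVP//B3LYP-D3(BJ)/def2-SVP in the gas phase. On the height, the blind forecast of 12.0 kcal/mol for the barrier in electronic energy above the minimum at the reactant end of the path at B3LYP-D3(BJ)/def2-SVP in the gas phase came out 39.2 kcal/mol too low.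

Next, look past the top, at the end of the stretch, and check how much of the carbon-oxygen contact is still there and where the energy stands. There, 97% into the stretch of the path in which the bonds change, the electronic energy at B3LYP-D3(BJ)/def2-SVP in the gas phase stands at 48.3 kcal/mol above the minimum at the reactant end of the path; C6-O3 is 2.40 Å long (bond order 0.25). At this level, the forecast that the open chain would lie well below the ring does not hold: near the product end, the energy is still far above that of the ring.

As for where the saddle point sits, the blind forecast that the transition state would be early does not hold: judged by how far the bond changes have come, the transition state is late. The forecast that the path would run in one stage holds: the path has a single stage.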